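Take the drawing in front of you and read off the groups at the reacting atoms: `[H]/N=[C:6]1/C[C:2](N)=[N:4][O:3]1>>[H]/N=[C:6]1/C[C:2]2(N)[N:4]1[O:3]2`. The bonds that change in this step: a carbon-nitrogen bond forms, a carbon-oxygen bond forms, a carbon-oxygen bond breaks and a carbon-nitrogen double bond becomes a single bond; the members of its class, steps that start from one molecule, drawn from a public data set and recomputed here, share this pattern. The class takes in which changing bonds share an atom and leaves out all else in a structure; in size the members go up to 9 non-hydrogen atoms.

Which molecule do you have on the left? It is a single five-membered ring built from C2, N4, O3, C6 and one methylene carbon, and that methylene carbon links C2 with C6. What sits on C2? You find an amino group there, and C2 carries the double bond to N4. What sits on C6? An imino group is attached to it by a double bond, and C6 is the ring carbon bonded to O3. O3 and N4 are neighbours in the ring, joined by a single bond, and neither bears a substituent. Now read across the arrow. C6-O3 breaks, which opens the five-membered ring at that oxygen. C6-N4 forms, C2-O3 forms, and C2-N4 drops to a single bond. What is new in the product? You now have two rings sharing the C2-N4 bond: a three-membered ring of C2, N4 and O3, and a four-membered ring of C2, N4, C6 and the methylene carbon. C2 bears the amino group, O3, N4 and the methylene carbon; C6 bears the imino group, N4 and the methylene carbon.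

In this class one molecule passes through the saddle point; its barriers here are measured from the minimum at the reactant end of the path, at B3LYP-D3(BJ)/def2-SVP, gas phase, on that level's own geometries and harmonic frequencies. No vibration is ever at rest; what all of them keep at absolute zero is the zero-point energy, and its change enters the barrier. This step has an electronic barrier of 93.2 kcal/mol; with zero-point energy it stands at 90.6 kcal/mol: a correction of -2.6 kcal/mol. Counted over 64 of the class's steps, the correction has a median of -2.2 kcal/mol; the middle four fifths reach from -3.2 kcal/mol to -1.3 kcal/mol; the step told here lies inside that range. Taking 2.2 kcal/mol off the electronic barrier of each of these steps gave the one with zero-point energy to within 1.0 kcal/mol in at least four cases in five: the margin to keep. The rule's answer for this step is 91.0 kcal/mol, the calculated barrier 90.6 kcal/mol; they part by 0.4 kcal/mol: inside the margin.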